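Two bonds have to be made in `C[C:10](=[O:6])[C:2](C1CCC1)=[C:9]=[O:5].C[CH:7]=[O:8]>>C[C:10]1=[C:2](C2CCC2)[C:9](=[O:5])[O:8][C@H:7](C)[O:6]1`, O6-C7 and C9-O8, and no pair of atoms has to come apart: the pairs O6 and C10, C2 and C9, C7 and O8 stay joined, each drawn with a double bond on the left and a single bond on the right. As drawn, from left to right, this step is a [4+2] cycloaddition of an alpha-oxoketene with a carbonyl compound to a 1,3-dioxin-4-one. The alpha-oxoketene offers a chain of four reacting atoms, O6, C10, C2 and C9. At one end stands the acetyl group, in which C10 bears a methyl group and is doubly bonded to O6. At the other end stands the ketene unit, in which C9 is doubly bonded both to C2 and to O5. C2 links these two units and carries a cyclobutyl group, attached through one of its ring carbons; no bond of that four-membered ring changes. The carbonyl partner is acetaldehyde, which offers two reacting atoms, C7 and O8, with a methyl group and a hydrogen on C7. The two molecules join end to end: O6 of the acetyl group bonds to C7, the aldehyde carbon, and O8 bonds to C9, the ketene carbon. Within the chain, C10-C2 rises to a double bond, O6-C10 drops to a single bond, and C2-C9 drops to a single bond. C7-O8 also drops to a single bond. The product holds a new six-membered ring of C10, C2, C9, O8, C7 and O6. C7 is now a stereocentre bearing two ring oxygens, its methyl group and its hydrogen, and C9 is a ring carbonyl carbon with O5 as its double-bonded oxygen. Geometries from B3LYP-D3(BJ)/def2-SVP; on them electronic energies in the gas phase, barriers from the separated molecules. Between M06-2X/def2-TZVP and ωB97M-V/def2-TZVP this step's barrier moves by -1.9 kcal/mol: from 8.2 kcal/mol to 6.3 kcal/mol. In its class, 67 steps computed alike, the same change comes to -1.4 kcal/mol in the median and to between -2.1 kcal/mol and -0.9 kcal/mol in eight of ten: this step lies inside that span. A next step of this class computed alike: its barrier at M06-2X/def2-TZVP plus the class's median, give or take 0.7 kcal/mol, is what to expect at ωB97M-V/def2-TZVP: it held in eight of ten or more of these steps. This step's own sum, 6.8 kcal/mol, misses its barrier at ωB97M-V/def2-TZVP by 0.5 kcal/mol: within the allowance; taken as it is, the barrier at M06-2X/def2-TZVP misses that at ωB97M-V/def2-TZVP by 1.9 kcal/mol; this step is one of the 67 steps counted.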